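Bonds to keep straight in `CCOc1cc[n:6]cc1.C1CC1[CH2:2][Cl:1]>>CCOc1cc[n+:6]([CH2:2]C2CC2)cc1.[Cl-:1]`: N6-C2 forms and C2-Cl1 breaks. N6 is the nitrogen of a six-membered ring with an ethoxy group on the carbon across from it. C2 is the methylene carbon between the three-membered ring and Cl1. Two neutral molecules go in; a ring cation with a formal plus charge on N6 and a free chloride come out. The step drawn here, read from left to right, is a Menshutkin-type alkylation of an azine at nitrogen by an alkyl halide.

Note to self: one saddle point, several barrier numbers, all correct. What is open? How high is the saddle point? Counted from where? How far does the number move when the starting point moves? And with the structures held fixed, what does the level of theory do to it?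

Convention for these notes: barriers are counted from the separated molecules; the geometries were optimised in that medium too; unless something else is named they are given in electronic energy, in a conductor-like polarizable continuum model of acetonitrile, at ωB97M-V/def2-TZVP//B3LYP-D3(BJ)/ma-def2-SVP (with p functions on hydrogen). With that settled, the climb from the two partners apart comes out as an 18.8 kcal/mol barrier in electronic energy above the separated molecules at ωB97M-V/def2-TZVP//B3LYP-D3(BJ)/ma-def2-SVP (with p functions on hydrogen) in a conductor-like polarizable continuum model of acetonitrile.

There is a second starting point. The two partners also form a complex at the reactant end of the path, a minimum of its own. Counted from that complex, the same saddle point has a 22.2 kcal/mol barrier in electronic energy above the complex of the two partners at ωB97M-V/def2-TZVP//B3LYP-D3(BJ)/ma-def2-SVP (with p functions on hydrogen) in a conductor-like polarizable continuum model of acetonitrile.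

How far apart do the two starting points lie at the level of the geometries themselves? Counted from the complex of the two partners the barrier in electronic energy at B3LYP-D3(BJ)/ma-def2-SVP (with p functions on hydrogen) in a conductor-like polarizable continuum model of acetonitrile is 4.7 kcal/mol higher than counted from the separated molecules. One caution: in a basis of this size each partner borrows the other's basis functions once the two are close, which lowers the complex and the transition state by a few kcal/mol against the separated molecules (basis-set superposition).

Now keep the structures fixed and change the level of theory. On the geometries optimised at B3LYP-D3(BJ)/ma-def2-SVP (with p functions on hydrogen), the saddle point's and those of the minima on both sides, the barrier in electronic energy above the separated molecules in a conductor-like polarizable continuum model of acetonitrile comes to 10.6 kcal/mol at B3LYP-D3(BJ)/ma-def2-SVP (with p functions on hydrogen), 17.7 kcal/mol at PBE0-D3(BJ)/def2-TZVP, 18.6 kcal/mol at ωB97X-D/def2-TZVP and 18.8 kcal/mol at ωB97M-V/def2-TZVP.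

Then where does the step lead, with N6-C2 made and C2-Cl1 gone? The step ends on a reaction energy of -23.9 kcal/mol in electronic energy between the minima at the two ends of the path at B3LYP-D3(BJ)/ma-def2-SVP (with p functions on hydrogen) in a conductor-like polarizable continuum model of acetonitrile. It also shows a reaction energy of -16.9 kcal/mol in electronic energy between the minima at the two ends of the path at ωB97M-V/def2-TZVP//B3LYP-D3(BJ)/ma-def2-SVP (with p functions on hydrogen) in a conductor-like polarizable continuum model of acetonitrile.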